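What does exchanging one group on the aldehyde do to the barrier and to the transition state of its ring-forming step with a diene?

The single change is the group on the methylene carbon of the aldehyde: the methoxycarbonyloxy member starts from `COC(=O)OCC=O`, the dimethylcarbamoyl member from `CN(C)C(=O)CC=O`. Both react with the diene `C=C/C=C/C`. For the methoxycarbonyloxy member, the reaction as drawn is `C/[CH:5]=[CH:9]/[CH:4]=[CH2:3].COC(=O)OC[CH:6]=[O:2]>>COC(=O)OC[C@@H:6]1[CH2:3][CH:4]=[CH:9][C@H:5](C)[O:2]1`.

C3 is the methylene end of the diene, and C5 is the end that carries the methyl group. C6 is the carbonyl carbon of the aldehyde, and O2 is its oxygen. Two bonds form, C3-C6 and C5-O2, and they close a ring of six atoms: C3, C4, C9, C5, O2 and C6. In the drawn product, C4-C9 rises to a double bond, while C3-C4, C9-C5 and C6-O2 each drop to a single bond.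

The varied group stands on none of these atoms. Its methylene carbon is bonded to C6, and this places the change one carbon away from an atom that gains a bond.

Three questions are open. How high is the barrier in each member? What happens at the transition state, at C6 and at the far end of the new ring? Where does the step end?

The setting, unless another is named: electronic energy, ωB97M-V/def2-TZVP//B3LYP-D3(BJ)/def2-SVP, the gas phase, with a barrier measured from the separated molecules. The members are compared by their endo transition states, and the exo ones are left out. On the barrier, from the dimethylcarbamoyl member to the methoxycarbonyloxy member the barrier in electronic energy above the separated molecules at ωB97M-V/def2-TZVP//B3LYP-D3(BJ)/def2-SVP in the gas phase goes down by 2.1 kcal/mol, from 21.5 kcal/mol to 19.4 kcal/mol.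

Now the transition states. Bond orders are Wiberg bond orders in the IAO basis, at B3LYP-D3(BJ)/def2-SVP. C6 is the reacting atom next to the carbon that carries the group. The bond to ask about is therefore C3-C6, and then C5-O2. How long is each of them at the saddle point, and what share of its change in bond order has each made? Comparing the members, the two members are about the same in the C3-C6 distance, the C5-O2 distance, the share of its change in bond order that C3-C6 has made and the share of its change in bond order that C5-O2 has made, all at the transition state.

Within each member, which of the two new bonds has come further? At the transition state of the methoxycarbonyloxy member, C3-C6 is further along than C5-O2, and at the transition state of the dimethylcarbamoyl member, C3-C6 is further along than C5-O2. Where along the path does the saddle point stand? In the calculation, the transition state is central in both members.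

Where does the step end? For the two ring products, the reaction energy in electronic energy between the separate, relaxed molecules of the two sides at ωB97M-V/def2-TZVP//B3LYP-D3(BJ)/def2-SVP in the gas phase for the dimethylcarbamoyl member, -29.8 kcal/mol, and that for the methoxycarbonyloxy member, -30.4 kcal/mol, are about the same.

The last question is how far the effect on the barrier hangs on the level. The barrier in electronic energy above the separated molecules at B3LYP-D3(BJ)/def2-SVP in the gas phase for the methoxycarbonyloxy member, 13.8 kcal/mol, is lower than that for the dimethylcarbamoyl member, 16.4 kcal/mol.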